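In `[H]/[N:5]=[N+:7](\[NH-:9])[C:3](=O)O>>[H]/[N:5]=[N:7]\[NH:9][C:3](=O)O` the bond N9-C3 has to form and the bond C3-N7 has to break: what does this step do at its labelled atoms?

The class of this step gathers steps that start from one molecule, drawn from two public data sets and recomputed at one level, in each of which, as here, a carbon-nitrogen bond forms and a carbon-nitrogen bond breaks. The class takes in which changing bonds share an atom and leaves out all else in a structure; in size the members go up to 9 non-hydrogen atoms.

The reactant is an open chain of three nitrogen atoms, N5, N7 and N9, with a carboxyl group on the central one. N7 carries the formal positive charge and has three neighbours: N5 through a double bond, N9 through a single bond, and C3. N5, at one end of the chain, bears one hydrogen. N9, at the other end, bears one hydrogen and the formal negative charge. C3 is the carbon of the carboxyl group and bears a doubly bonded oxygen and a hydroxyl group. N9-C3 and C3-N7 share C3, and N7 and N9 are bonded to each other in the reactant. At the saddle point C3, N7 and N9 form a ring of three atoms, and N5 lies outside it. New in the product is N9-C3: the carboxyl group now stands on N9, which bears that group and one hydrogen, N7 has two nitrogen neighbours, and neither N7 nor N9 carries a formal charge.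

Both barriers count from the minimum at the reactant end of the path, at B3LYP-D3(BJ)/def2-SVP in the gas phase, with geometries and harmonic frequencies of that level; in this class one molecule passes through the saddle point. Zero-point energy is what a molecule's vibrations keep at absolute zero; a barrier takes in its change from starting point to saddle point. This step's barrier goes from 41.5 kcal/mol in electronic energy to 39.4 kcal/mol with zero-point energy: by -2.1 kcal/mol. Over 49 counted steps of the class: a median correction of -2.2 kcal/mol, -3.1 kcal/mol to -1.4 kcal/mol for four in five; this step's correction lies inside that range. On a further step of the class take 2.2 kcal/mol off the electronic barrier and keep a margin of 0.9 kcal/mol: that held in at least four of five counted steps. Applied here the rule yields 39.3 kcal/mol, the calculation 39.4 kcal/mol; that leaves 0.1 kcal/mol, which is inside the margin.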